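On the left, `O=[C:2]=[CH2:8]` is plain ketene: the methylene end C8, with its two hydrogens, lies next to C2, which carries a terminal oxygen and nothing else. Beside it stands `C(c1cccs1)=[C:7]=[O:9]`, where C7 bears O9 on one side and, on the other, a carbon holding one hydrogen and a thiophene ring, attached at the ring position next to sulfur. On the right stands `O=[C:2]1[CH2:8]/[C:7](=C/c2cccs2)[O:9]1`. As drawn, from left to right, this step is a [2+2] cycloaddition of two ketenes to a 4-alkylidene beta-lactone (the diketene type).

The product contains a ring of four atoms, three of them carbon and one oxygen. C8-C7 is a new bond: the methylene carbon of plain ketene now holds the central carbon of the thiophene-bearing ketene. C2-O9 is a new bond as well: the oxygen of the thiophene-bearing ketene ends up on the central carbon of plain ketene. Each ketene also gives up one double bond: C8-C2 drops to a single bond, and C7-O9 drops to a single bond. Neither pair of atoms comes apart. In the product, C2 is a carbonyl carbon with an outer oxygen, O9 is the ring oxygen, and C8 is a methylene group flanked by C2 and C7. C7 carries, outside the ring, a double bond to the carbon with the hydrogen and the thiophene ring.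

The two levels differ in how the energy is computed, not in the structures: the geometries are those of B3LYP-D3(BJ)/def2-SVP; each reaction energy is taken between the separate, relaxed molecules of the two sides; all energies are electronic energies in the gas phase. For this step the calculation gives a reaction energy of -29.1 kcal/mol at M06-2X/def2-TZVP and of -30.2 kcal/mol at ωB97M-V/def2-TZVP: the reaction energy shifts by -1.1 kcal/mol. For this class (134 counted steps), shifts run from -2.5 kcal/mol to -1.3 kcal/mol in eight cases of ten, with a median of -1.9 kcal/mol; this step, one of those counted, lies over that span. For a further step of this class, take 1.9 kcal/mol off the value at M06-2X/def2-TZVP, and the result estimates that step's reaction energy at ωB97M-V/def2-TZVP, with a margin of 0.6 kcal/mol (how far that span reaches from its median); what the margin covers is the shift's spread among the counted steps, not the error of either level. Worked on this step, -29.1 kcal/mol less 1.9 kcal/mol makes -31.0 kcal/mol; the calculation at ωB97M-V/def2-TZVP has -30.2 kcal/mol; the two values lie 0.8 kcal/mol apart, outside the margin.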